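Take `C[O:9][CH2:2][CH:4](N)[N:1](C)N>>C[O:9][CH:4](N)[CH2:2][N:1](C)N`: you have to make C2-N1 and C4-O9, and you have to break C2-O9 and C4-N1. A class here gathers steps in which the same bonds change; in this step a carbon-nitrogen bond forms, a carbon-oxygen bond forms, a carbon-nitrogen bond breaks and a carbon-oxygen bond breaks; its fellow members are steps that start from one molecule, from two public data sets, recomputed here. In the steps of one class the same bonds change and the same ones share an atom; the members have at most 10 non-hydrogen atoms. What is the starting molecule? You have an open, saturated chain in which two carbons, C2 and C4, are joined by a single bond, and each of them carries a heteroatom group. C2 is a methylene carbon, and its one substituent is the methoxy group, attached through O9. C4 is a methine carbon, and it carries two nitrogens: a primary amino group and N1. What does N1 bear? It bears a methyl group and an amino group, and that makes it the inner nitrogen of a hydrazine unit. You will find no formal charge on any atom of either molecule. Which atoms react? You need four of them: C2, C4, N1 and O9. At the saddle point the reacting atoms form a ring of four atoms. And the product? Its new bonds place the methoxy group on C4, which now bears O9, the amino group and one hydrogen, and they place the hydrazine unit on C2 through N1. Counted from the minimum at the reactant end of the path: electronic energies, gas phase, geometries from B3LYP-D3(BJ)/def2-SVP throughout. This step's barrier reads 76.8 kcal/mol at B3LYP-D3(BJ)/def2-SVP and 81.3 kcal/mol at ωB97M-V/def2-TZVP, a move by +4.5 kcal/mol. In its class, 107 steps computed alike, the same change comes to +1.4 kcal/mol in the median and to between -1.9 kcal/mol and +6.9 kcal/mol in eight of ten: this step lies inside that span. The class's median move, +1.4 kcal/mol, is smaller than the allowance, so it is the allowance that counts; the barrier at ωB97M-V/def2-TZVP of a next step computed alike is estimated by its barrier at B3LYP-D3(BJ)/def2-SVP with the class's median added, give or take 5.5 kcal/mol: in the class itself that held for eight of ten or more of the steps. If nothing is added, this step's barrier at B3LYP-D3(BJ)/def2-SVP is 4.5 kcal/mol off the one at ωB97M-V/def2-TZVP; the sum with the median, 78.2 kcal/mol, is 3.1 kcal/mol off, within the allowance. This step is one of the 107 steps counted.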